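`O=[c:2]1[o:6][n:7][c:1](-[c:5]2ccc(-c3c(F)c(F)c(F)c(F)c3F)cc2)[o:8]1`

Which of C5-N7, C5-C1, N7-O6 and C2-O8 has to be made, and which have to be broken? The reaction as drawn is `O=[c:2]1[o:6][n:7][c:1](-[c:5]2ccc(-c3c(F)c(F)c(F)c(F)c3F)cc2)[o:8]1>>O=[C:2]=[O:6].Fc1c(F)c(F)c(-c2cc[c:5]([N:7]=[C:1]=[O:8])cc2)c(F)c1F`. The step drawn here, read from left to right, is a loss of carbon dioxide from a dioxazolone to an isocyanate (the Lossen type).

What does the reactant hold at these atoms? Its core is a ring of five atoms: C2, O6, N7, C1 and O8, with O8 joined back to C2. C2 is a carbonyl carbon: it bears an exocyclic oxygen and the two ring oxygens, O6 and O8. N7 stands between O6 and C1 and is doubly bonded to C1. C1 bears N7, O8 and the aryl group, which is attached through C5.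

What sits beyond C5? C5 belongs to a benzene ring, and the position para to C5 bears a pentafluorophenyl group. All five fluorines stand on that outer ring. None of the reacting atoms bears a hydrogen.

Which bonds change? C5-N7 forms, and it is the only new bond between atoms that were apart. C5-C1, N7-O6 and C2-O8 break. The two ring cuts at N7-O6 and C2-O8 divide the five-membered ring into two pieces, one holding C2 and O6, the other holding N7, C1 and O8. The break at C5-C1 and the new bond C5-N7 shift the aryl group from carbon to nitrogen.

What is new in the products? O6-C2 rises to a double bond, so C2 now bears two doubly bonded oxygens as carbon dioxide. C1-O8 rises to a double bond, so C1 bears two double bonds, to N7 and O8, and N7 bears the aryl group.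

Both barriers are electronic energies in the gas phase, counted from the reactant at its lowest located minimum, on geometries from B3LYP-D3(BJ)/def2-SVP. 49.9 kcal/mol at M06-2X/def2-TZVP, 45.1 kcal/mol at ωB97M-V/def2-TZVP: this step's barrier moves by -4.8 kcal/mol between the two. Over 132 steps of the class, computed alike, that change has a median of -4.2 kcal/mol; its middle eight tenths run from -4.8 kcal/mol to -3.6 kcal/mol: this step lies at the lower edge of that span. The barrier at M06-2X/def2-TZVP with the class's median added came within 0.6 kcal/mol of the barrier at ωB97M-V/def2-TZVP in eight of ten or more of these steps: allow for as much on a next step of the class. This step's own sum, 45.7 kcal/mol, misses its barrier at ωB97M-V/def2-TZVP by 0.6 kcal/mol: within the allowance.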